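Reaction as drawn: `CCC/[C:7](C)=[S+:9]/[O-:2].CC[C:4]#[C:3]C>>CCC[C@@:7]1(C)[S:9][O:2][C:4](CC)=[C:3]1C`. On the left, C7 carries a methyl and a propyl group and is double-bonded to S9, which bears the positive charge. O2 sits on S9 and bears the negative charge. In the alkyne, C3 carries a methyl group and C4 carries an ethyl group.

As drawn, from left to right, this step is a 1,3-dipolar cycloaddition of a sulfine (a thiocarbonyl oxide) to an alkyne.

Reading across to the right side: C7-C3 forms and O2-C4 forms. A ring of five atoms closes, running C7, S9, O2, C4, C3. C7-S9 drops to a single bond. C3-C4 is a triple bond on the left and a double bond on the right. The product carries no formal charges.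

What should the climb look like from the structures alone? The forecaster reasoned that neither partner would bring an activating electron-withdrawing group. It expected modest orbital overlap at the saddle point. It expected the alkyl groups to splay apart as C7 and C3 approached. It thought that the alkyne would pay an energy cost for bending. It expected the reactive sulfine and its soft carbon-sulfur bond to keep the barrier from climbing very far.

For the overall energy, the forecaster reasoned that two new bonds would replace one alkyne pi bond and a weak carbon-sulfur pi bond. It expected the charge-separated sulfur-oxygen unit to relax into a neutral single bond. It expected the tetrasubstituted double bond to be well stabilized. It thought that the weak sulfur-oxygen single bond would temper the gain. It concluded that the step should run downhill overall.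

Now the calculation, and how high the climb is. For everything that comes next, unless something else is named, an energy here is an electronic energy at ωB97M-V/def2-TZVP on geometries from B3LYP-D3(BJ)/def2-SVP in the gas phase, and a barrier is counted from the separated molecules. The saddle point sits at a 26.4 kcal/mol barrier in electronic energy above the separated molecules at ωB97M-V/def2-TZVP//B3LYP-D3(BJ)/def2-SVP in the gas phase. The blind forecast of 24.0 kcal/mol for the barrier in electronic energy above the separated molecules at ωB97M-V/def2-TZVP//B3LYP-D3(BJ)/def2-SVP in the gas phase was 2.4 kcal/mol too low.

Next question, the functional: keeping the structures of the saddle point and of the minima on both sides as B3LYP-D3(BJ)/def2-SVP gave them, the barrier in electronic energy above the separated molecules in the gas phase is 16.8 kcal/mol at B3LYP-D3(BJ)/def2-SVP, 21.7 kcal/mol at M06-2X/6-311+G(d,p), 16.8 kcal/mol at PBE0-D3(BJ)/def2-SVP and 26.4 kcal/mol at ωB97M-V/def2-TZVP. Put as a shift, set against B3LYP-D3(BJ)/def2-SVP, M06-2X/6-311+G(d,p)//B3LYP-D3(BJ)/def2-SVP raises the barrier, counted from the separated molecules, by 4.9 kcal/mol, both in electronic energy in the gas phase. On the second shift, set against B3LYP-D3(BJ)/def2-SVP, PBE0-D3(BJ)/def2-SVP//B3LYP-D3(BJ)/def2-SVP moves the barrier, counted from the separated molecules, by 0.0 kcal/mol, which counts as about the same, both in electronic energy in the gas phase.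

Solvent comes last, with two continuum models for each of two solvents. With the first solvent, going from the gas phase to a conductor-like polarizable continuum model of acetonitrile at B3LYP-D3(BJ)/def2-SVP, in electronic energy, raises the barrier, counted from the separated molecules, by 3.2 kcal/mol, and going from the gas phase to the SMD (solvation model based on density) continuum model of acetonitrile at B3LYP-D3(BJ)/def2-SVP, in electronic energy, raises the barrier, counted from the separated molecules, by 3.8 kcal/mol. Turning to the second solvent, going from the gas phase to a conductor-like polarizable continuum model of toluene at B3LYP-D3(BJ)/def2-SVP, in electronic energy, raises the barrier, counted from the separated molecules, by 1.8 kcal/mol, and going from the gas phase to the SMD (solvation model based on density) continuum model of toluene at B3LYP-D3(BJ)/def2-SVP, in electronic energy, raises the barrier, counted from the separated molecules, by 2.8 kcal/mol.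

Where the step leads is the last question. The step ends with a reaction energy in electronic energy between the minima at the two ends of the path at ωB97M-V/def2-TZVP//B3LYP-D3(BJ)/def2-SVP in the gas phase that comes to -38.3 kcal/mol. The same path has a reaction energy in electronic energy between the minima at the two ends of the path at B3LYP-D3(BJ)/def2-SVP in the gas phase that comes to -45.5 kcal/mol. Next comes a reaction energy in electronic energy between the separate, relaxed molecules of the two sides at ωB97M-V/def2-TZVP//B3LYP-D3(BJ)/def2-SVP in the gas phase that comes to -47.3 kcal/mol. The blind forecast of -38.0 kcal/mol for the reaction energy in electronic energy between the separate, relaxed molecules of the two sides at ωB97M-V/def2-TZVP//B3LYP-D3(BJ)/def2-SVP in the gas phase was 9.3 kcal/mol too high.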